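`FC(F)(F)[C:1]#[N+:9][S-:2].COC[C:3](c1ncco1)=[O:8]`

You have two bonds to make here, C1-C3 and S2-O8, and this is the reaction that makes them: `FC(F)(F)[C:1]#[N+:9][S-:2].COC[C:3](c1ncco1)=[O:8]>>COC[C@@:3]1(c2ncco2)[C:1](C(F)(F)F)=[N:9][S:2][O:8]1`. Now read the rest of the drawing with me. C3-O8 drops to a single bond. C1-N9 is drawn as a triple bond on the left and as a double bond on the right. C1 carries the trifluoromethyl group on both sides of the arrow, and C3 carries the methoxymethyl group and the oxazole ring. The product contains a new five-membered ring. The step drawn here, read from left to right, is a 1,3-dipolar cycloaddition of a nitrile sulfide to a carbonyl group. This way round is computed here as a rival to the other one; whether partners of these two kinds take it in an experiment is not said here.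

So what are your questions? How high is the barrier of this step? And when you change the kind of energy, what happens to the number for one and the same saddle point? You need a convention before you can answer: barriers are counted from the separated molecules; unless something else is named they are given in electronic energy, in the gas phase, at ωB97M-V/def2-TZVP//B3LYP-D3(BJ)/def2-SVP. Start with the bare electronic energy, where the calculation finds a barrier of 12.9 kcal/mol in electronic energy above the separated molecules at ωB97M-V/def2-TZVP//B3LYP-D3(BJ)/def2-SVP in the gas phase.

What comes next? Zero-point energy, and with it the saddle point carries a barrier of 13.5 kcal/mol in electronic energy with zero-point energy above the separated molecules at ωB97M-V/def2-TZVP//B3LYP-D3(BJ)/def2-SVP in the gas phase. And enthalpy? Here you get a barrier of 13.0 kcal/mol in enthalpy above the separated molecules at ωB97M-V/def2-TZVP//B3LYP-D3(BJ)/def2-SVP in the gas phase. Stay with that comparison for a moment: going from electronic energy to enthalpy at B3LYP-D3(BJ)/def2-SVP in the gas phase moves the barrier, counted from the separated molecules, by 0.1 kcal/mol, which counts as about the same.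

Now turn to free energy, and take the harmonic treatment first. The same saddle point now carries a barrier of 27.6 kcal/mol in free energy (harmonic, 1 atm) above the separated molecules at ωB97M-V/def2-TZVP//B3LYP-D3(BJ)/def2-SVP in the gas phase. Put as a shift, going from electronic energy to free energy (harmonic, 1 atm) at B3LYP-D3(BJ)/def2-SVP in the gas phase raises the barrier, counted from the separated molecules, by 14.7 kcal/mol. What about the low modes? Their treatment after Grimme brings you to a barrier of 27.8 kcal/mol in free energy (low modes after Grimme, 1 atm) above the separated molecules at ωB97M-V/def2-TZVP//B3LYP-D3(BJ)/def2-SVP in the gas phase.

One choice is left for you to make. The standard state says at which fixed concentration of each dissolved species a free energy is quoted. Switch to that reference, and the harmonic treatment gives a barrier of 25.7 kcal/mol in free energy (harmonic, 1 M) above the separated molecules at ωB97M-V/def2-TZVP//B3LYP-D3(BJ)/def2-SVP in the gas phase. With the Grimme treatment of the low modes, you arrive at a barrier of 25.9 kcal/mol in free energy (low modes after Grimme, 1 M) above the separated molecules at ωB97M-V/def2-TZVP//B3LYP-D3(BJ)/def2-SVP in the gas phase.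

Where does the step lead? The path shows a reaction energy of -14.6 kcal/mol in electronic energy between the minima at the two ends of the path at B3LYP-D3(BJ)/def2-SVP in the gas phase. The step has a reaction energy of -30.8 kcal/mol in electronic energy between the minima at the two ends of the path at ωB97M-V/def2-TZVP//B3LYP-D3(BJ)/def2-SVP in the gas phase.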